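The molecule is built from a naphthalene and an indole, and a single bond joins a ring carbon of each: `[c:9]12c(ccc[cH:3]2)[nH][cH:5][c:8]1-[c:10]1[c:4]([OH:2])ccc2cc(Br)c[cH:6][c:7]21`. C10 of the naphthalene carries C8 of the indole. The naphthalene also bears a hydroxy group on C4, with O2 as its oxygen, and a bromine atom on its outer ring, away from the joint. The indole keeps the hydrogen on its nitrogen, and that nitrogen is bonded to C5.

A neural network potential named OrbMol v2 yielded both geometries and energies. Start and end are drawn alike, every bond stays in place, and the part that moves is the bond C10-C8. What happens here is a biaryl-type turn through the plane. Around that bond, C10 is bonded to C4 and C7, while C8 is bonded to C5 and C9. Next to the axis, C9 belongs to a fused ring, C5 bears a hydrogen, C4 bears a hydroxy group and C7 belongs to a fused ring. Three named hydrogens complete the picture: H5 sits on C5, H6 on the ring carbon bonded to C7, and H3 on the ring carbon bonded to C9.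

The drawing leaves several questions open. Which atoms meet as the two halves pass? How far do the ring planes come together on the way? Which contact is the tightest on each edge? Does the bond C10-C8 stretch, and does the angle at C10 open? What does the passage cost, and does the end lie level with the start?

Take the shape first. At the saddle point C4 faces C5 and C7 faces C9. The dihedral angle C4-C10-C8-C9 is 170° at the saddle point. The angle between the two ring planes reads 16° in the transition state, against about 60° in the first minimum and about 60° in the second minimum. The two edges can now be read in turn. On the edge where C4 faces C5, the closest contact at the transition state is O2···H5 at 2.05 Å. On the edge where C7 faces C9, the closest contact at the saddle point is H6···H3 at 1.60 Å. The joint itself comes next. C10-C8 stands at 1.50 Å in the transition structure, against 1.48 Å in the first minimum and 1.48 Å in the second minimum. The angle C4-C10-C8 runs from 121° in the first minimum to 120° in the transition state and to 121° in the second minimum.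

The energies complete the walk. Barriers start from the starting minimum, in gas-phase electronic energy. The path from the first minimum crosses a saddle point 20.9 kcal/mol above the start. A single initial conformer lies behind the barrier. The end lies at 0.0 kcal/mol against the start, which counts as level. The potential approximates ωB97M-V/def2-TZVPD. The drawing offers a second way past, with the partners on each edge exchanged. The passage with C4 facing C9 was not computed.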